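How high is the barrier that separates these two molecules from their product? Here is the step as drawn: `c1c(ccc(OC)c1)[C@H]1c2c(cccc2)[C@@H](c2ccccc2)[CH:2]1.O(C(=O)[CH:7]=[CH2:9])C>>c1cc([C@@H]2[C@H:2]([C@H](c3ccccc3)c3c2cccc3)[CH2:9][CH:7]C(OC)=O)ccc1OC`. In kind, the step is an attack of a carbon radical on an alkene that bears an acceptor group.

Begin with the structures, as you always should. The substrate holds a five-membered ring fused to a benzene ring. Where is the reactive carbon? It is C2, a ring carbon drawn with one hydrogen and an unpaired electron. Its two ring neighbours each carry an aryl group: one a phenyl group, the other a phenyl group that bears a methoxy group. Now look at the methyl acrylate. C7 bears the ester group, and C9 is the methylene end of the alkene.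

Which bonds change? C2 and C9 are unbonded on the left and bonded on the right, so C2-C9 forms. C9-C7 drops to a single bond, and the unpaired electron is now drawn on C7, beside the ester group. Two questions remain open for you. How long is the new bond at the saddle point? And how far has the alkene bond stretched there?

Put the pictures side by side. The alkene shows C9-C7 at 1.32 Å at the start of the path. Next to that you have a C2-C9 separation of 2.28 Å at the transition state and C9-C7 at 1.35 Å at the saddle point. The third picture gives C2-C9 measuring 1.55 Å at the path's product end and C9-C7 at 1.48 Å in the path's last minimum.

Now for the energies: barriers start from the two partners' complex, as gas-phase free energy (298 K, 1 atm, low modes after Grimme). Coordinates and energies rest on OrbMol v2 (a neural network potential). So what is the price of reaching the transition state? The calculation gives a barrier that comes to 6.4 kcal/mol. And where does the step finish? It finishes with a reaction energy that comes to -19.6 kcal/mol between the path's two minima. Only one starting conformer and arrangement of the partners was followed. The potential was fitted to ωB97M-V in def2-TZVPD.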